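In `CC(=O)N(C)C[C@@:8]1([N:1](C)C)[N:9]=[N:3]1>>CC(=O)N(C)C[C:8][N:1](C)C.[N:9]#[N:3]`, the reacting carbon C8 bears a dimethylamino group through N1 and, as its other substituent outside the ring, a methylene group; that methylene carbon is joined to an amide nitrogen, which carries a methyl group and an acetyl group. As drawn, from left to right, this step is a loss of dinitrogen from a diazirine to a carbene. The reactant `CC(=O)N(C)C[C:8]1([N:1](C)C)[N:9]=[N:3]1` contains a three-membered ring of C8, N9 and N3, in which C8 is joined to each ring nitrogen by a single bond and N9 and N3 are joined to each other by a double bond. The four neighbours of C8 are N9, N3, N1 and the methylene carbon, and C8 bears no hydrogen. N1 is an amine nitrogen with two methyl groups, bonded directly to C8. Neither ring nitrogen carries a substituent: the neighbours of N9 are C8 and N3, and the neighbours of N3 are C8 and N9. The amide nitrogen stands two bonds from C8, with the methylene carbon between them. No atom in the drawn structures carries a formal charge. The step takes one molecule to two. Two bonds break, C8-N9 and C8-N3, and both belong to the ring. N9-N3 rises to a triple bond. C8-N1 is drawn as a single bond on both sides of the arrow. The acetyl group, the amide nitrogen with its methyl group, and the two methyl groups on N1 keep the connections they have in the reactant. The products are `CC(=O)N(C)C[C:8][N:1](C)C` and `[N:9]#[N:3]`: the ring is gone, C8 now has two neighbours, N1 and the methylene carbon, and N9 and N3 form a separate molecule. B3LYP-D3(BJ)/def2-SVP for energies, geometries and harmonic frequencies alike, an ideal gas at 298.15 K and 1 atm; in this class one molecule passes through the saddle point, and barriers count from the reactant at its lowest located minimum. A Gibbs free energy of activation adds to the electronic barrier the changes in zero-point energy, thermal enthalpy and, times minus the temperature, entropy. 16.0 kcal/mol in electronic energy, 13.7 kcal/mol in free energy: a correction of -2.3 kcal/mol. One molecule keeps its translation and nearly all its rotation: the entropy term alone comes to -0.9 kcal/mol. In the 53 reactions counted for this class the median correction is -2.1 kcal/mol, four in five from -2.8 kcal/mol to -1.3 kcal/mol; here it lies inside that range. What to try on a further reaction of the class: take off 2.1 kcal/mol, allow a margin of 0.8 kcal/mol; at least four cases in five stayed inside that. Here: 13.9 kcal/mol with the median correction, 13.7 kcal/mol by the calculation: 0.2 kcal/mol apart, inside the margin.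

How often such an estimate holds was counted on some computed cases of the class; for further cases it may hold less often.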